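`C[SiH:9](C)[CH2:5]/[CH:2]=[CH:3]/c1cc(F)cc(F)c1>>C[SiH:9](C)[C@H:3](c1cc(F)cc(F)c1)[CH:2]=[CH2:5]`

`CC(C)C/[CH:3]=[CH:2]/[CH2:5][SiH:9](C)C>>CC(C)C[C@H:3]([CH:2]=[CH2:5])[SiH:9](C)C`

Taken from left to right as drawn, the one reaction is a 1,3-silyl shift of an allylsilane and so is the other.

One group is swapped between the two structures: C3 carries a 3,5-difluorophenyl ring in the 3,5-difluorophenyl member and an isobutyl group in the isobutyl member. On the left-hand side of each reaction stands an allylsilane, with the dimethylsilyl group on the methylene carbon C5, then C2, joined by a double bond to C3. On the right-hand side the dimethylsilyl group stands on C3, and C5 is the terminal methylene of a vinyl group, with C2 between C5 and C3. In both reactions, Si9-C3 forms and Si9-C5 breaks, C5-C2 rises to a double bond and C2-C3 drops to a single bond. The changed group sits directly on C3, an atom whose bonds change, on both sides. On the left-hand side C3 is a doubly bonded carbon; on the right-hand side C3 bears silicon, C2, a hydrogen and the group. In the 3,5-difluorophenyl member a ring carbon is bonded to C3, and one ring carbon separates that attachment point from each carbon bearing fluorine. In the isobutyl member a methylene carbon is bonded to C3, and that methylene carries the branching carbon with its two methyl groups.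

Lower means more negative or less positive, and a lower member is named only where the two differ by more than 1.0 kcal/mol; neither the kind of energy nor the level changes: each number is an electronic reaction energy at B3LYP-D3(BJ)/def2-SVP; structures are not part of the comparison: reactants and products are the gas-phase ones in both media; both reaction energies are defined alike: the difference between the reactant and the product, each at its lowest located minimum, with the left-hand side subtracted.

The reaction energies in the gas phase are 5.3 kcal/mol (the 3,5-difluorophenyl member) and 3.2 kcal/mol (the isobutyl member): a difference of 2.1 kcal/mol, and the isobutyl member lies lower.

Taken in a conductor-like polarizable continuum model of acetonitrile, the reaction energy is 5.4 kcal/mol in the 3,5-difluorophenyl member's case and 3.2 kcal/mol in the isobutyl member's: a difference of 2.2 kcal/mol, and the isobutyl member lies lower.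

On paper, the isobutyl member's reaction forwards and the 3,5-difluorophenyl member's backwards add up to an exchange, whose energy is the isobutyl member's reaction energy less the 3,5-difluorophenyl member's.

As the medium changes, the 3,5-difluorophenyl member's reaction energy shifts by +0.1 kcal/mol, the isobutyl member's by 0.0 kcal/mol; with its sign, the difference is -2.1 kcal/mol before and -2.2 kcal/mol after the change, 0.1 kcal/mol apart.

For this class the count runs over 241 pairs, which draw on 183 reactions: one reaction energy shifts by 0.1 kcal/mol and a pair's difference by 0.2 kcal/mol (median sizes); in eight pairs out of ten the difference changes by 0.5 kcal/mol at most; for the 133 pairs that can be ranked in the gas phase, the ranking in the conductor-like model of acetonitrile is the same in 122, reversed in none and too close to call in 11; that count includes this pair.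

For a pair of the class that was not counted, carry the difference in the gas phase over unchanged; eight times out of ten the difference in the conductor-like model of acetonitrile lies within 0.5 kcal/mol of that; in 122 of the 133 ranked pairs the lower member stays the same; for a single reaction energy the median shift, 0.1 kcal/mol, is not above the 0.2 kcal/mol by which a difference changes; the counts compare one setting with the other and give no verdict on the continuum model.

For this pair the rule is off by 0.1 kcal/mol, a miss within the 0.5 kcal/mol that covers eight pairs in ten; the ranking is the same both times: the isobutyl member lies lower in the gas phase and in the conductor-like model of acetonitrile.

How often such an estimate holds was counted on some computed cases of the class; for further cases it may hold less often.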